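Before any number, what do the drawn structures themselves tell us? The first molecule is `O=C1CC[N+:4](=[CH2:1])[N-:2]1`. Its methylene carbon C1 is double-bonded to N4, and N4 carries the positive charge. N2 carries the negative charge, is bonded to N4 and sits beside the carbonyl group. This molecule is a five-membered ring. The second molecule is `CO[C:8]#[C:9]C`, with a triple bond between C8 and C9. C8 bears the methoxy group and C9 bears the methyl group.

What has to happen? C1 and N2 must each bind one alkyne carbon, and there are two ways of assigning them. The first way is `O=C1CC[N+:4](=[CH2:1])[N-:2]1.CO[C:8]#[C:9]C>>CO[C:8]1=[C:9](C)[CH2:1][N:4]2CCC(=O)[N:2]21`. Here C1-C9 forms and N2-C8 forms, and this is the path with the methoxy-bearing carbon at nitrogen. The second way is `O=C1CC[N+:4](=[CH2:1])[N-:2]1.CO[C:8]#[C:9]C>>CO[C:8]1=[C:9](C)[N:2]2C(=O)CC[N:4]2[CH2:1]1`. Here C1-C8 forms and N2-C9 forms, and this is the path with the methoxy-bearing carbon at carbon. On each path C1-N4 drops to a single bond and C8-C9 drops to a double bond.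

What could be argued from the structures alone? The forecaster reasoned that C1 would be the electrophilic end of the dipole and N2 the nucleophilic end. The forecaster argued that the methoxy group would push electron density through the triple bond. That should make C9 the nucleophilic alkyne carbon and C8 the electrophilic one. The forecaster reasoned that the large orbital coefficients would meet if C9 paired with C1. The charges should match on that pairing too. The forecaster expected that the methoxy-bearing carbon at nitrogen path would have the lower barrier. The forecaster thought that the other path would suffer on both counts. The forecaster expected that the gap between the two would be noticeable.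

The level is ωB97M-V/def2-TZVP//B3LYP-D3(BJ)/def2-SVP in the gas phase, the energies are given in electronic energy and a barrier is counted from the separated molecules, unless something else is named. The blind forecast that the methoxy-bearing carbon at nitrogen path would have the lower barrier holds: the barrier in electronic energy above the separated molecules at ωB97M-V/def2-TZVP//B3LYP-D3(BJ)/def2-SVP in the gas phase on the methoxy-bearing carbon at nitrogen path, 8.1 kcal/mol, is lower than that on the methoxy-bearing carbon at carbon path, 9.3 kcal/mol. On the size of the separation, the blind forecast of 5.0 kcal/mol for the gap by which the methoxy-bearing carbon at nitrogen path would lie below the other, both barriers taken in electronic energy above the separated molecules at ωB97M-V/def2-TZVP//B3LYP-D3(BJ)/def2-SVP in the gas phase, came out 3.8 kcal/mol too large.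

What has to be known next is the distance between the reacting atoms at each saddle point. The optimised structures have C1-C9 at 2.14 Å and N2-C8 at 2.51 Å at the transition state of the methoxy-bearing carbon at nitrogen path, and C1-C8 at 2.12 Å and N2-C9 at 2.50 Å at the transition state of the methoxy-bearing carbon at carbon path. Distances are one measure and bond orders are another: the bond orders are of Wiberg's kind, in the IAO basis, at B3LYP-D3(BJ)/def2-SVP. Where do the two saddle points stand on the way from the separated molecules to the products? The transition state is early in both paths. Set side by side, the two paths are about the same in the mean share of their change in bond order that the two forming bonds have made and the synchronicity, all at the transition state.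

How far apart do the two barriers stand? The barrier in electronic energy above the separated molecules at ωB97M-V/def2-TZVP//B3LYP-D3(BJ)/def2-SVP in the gas phase of the methoxy-bearing carbon at nitrogen path lies 1.2 kcal/mol below that of the methoxy-bearing carbon at carbon path. The methoxy-bearing carbon at nitrogen path is favoured over the methoxy-bearing carbon at carbon path, of the paths computed.

And what of the products, which a barrier leaves untouched? The reaction energy in electronic energy between the separate, relaxed molecules of the two sides at ωB97M-V/def2-TZVP//B3LYP-D3(BJ)/def2-SVP in the gas phase on the methoxy-bearing carbon at carbon path, -64.7 kcal/mol, is higher than that on the methoxy-bearing carbon at nitrogen path, -66.2 kcal/mol.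

A sceptic also asks for the barriers from the method behind the geometries. Here the barrier in electronic energy above the separated molecules at B3LYP-D3(BJ)/def2-SVP in the gas phase on the methoxy-bearing carbon at carbon path, 4.7 kcal/mol, is higher than that on the methoxy-bearing carbon at nitrogen path, 2.5 kcal/mol.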